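Notes to self, one step only: `Brc1ccc([C:1]2=[CH:9][CH:8]=[CH:7][C@H:3]2[SiH3:5])cc1>>Brc1ccc([C:1]2=[CH:3][C@H:7]([SiH3:5])[CH:8]=[CH:9]2)cc1`.

First look at these structures: the forecaster pictured the silicon in a bridging geometry, partly bonded to two ring carbons at once.

Before going on, I read the drawing myself and keep the atoms straight. The ring has five atoms. On the left, C3 carries the silyl group and one hydrogen, C1 carries the bromophenyl group, and the double bonds stand between C1 and C9 and between C7 and C8. On the right, the silyl group is on C7, the bromophenyl group is still on C1, and the double bonds stand between C1 and C3 and between C8 and C9. C3 and C7 are direct neighbours in the ring. So Si5-C3 breaks and Si5-C7 forms. C3-C1 rises to a double bond and C8-C9 rises to a double bond. C7-C8 drops to a single bond and C9-C1 drops to a single bond.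

The step drawn here, read from left to right, is a [1,5]-sigmatropic shift of a silyl group around a cyclopentadiene ring.

Back to the forecast. The forecaster reasoned that a large, polarizable silicon would readily accept a bridging situation. The forecaster inferred that the climb should come easily next to the same move by a hydrogen or an alkyl group. For the lengths, the forecaster assumed that a normal silicon-carbon single bond would be the starting point. It reasoned that each partial bond would be stretched from that value by a similar amount. The forecaster argued that the bridge would be inherently close to symmetric between its two carbon partners. The two silicon-carbon distances should therefore be close to each other. The forming bond was expected to be marginally longer than the breaking one. The forecaster concluded that such near-equal distances would make the transition state central.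

Three things to check, then: the two distances, how far the bonds have come at the saddle point, and the height of the climb.

Geometry comes up now. The silicon starts on C3, with an Si5-C3 distance of 1.92 Å at the reactant end of the path. It finishes on C7, with an Si5-C7 distance of 1.92 Å at the product end of the path. Between these two ends the forming bond stands as an Si5-C7 distance of 2.14 Å at the transition state. The forecast of 2.32 Å for Si5-C7 is 0.18 Å longer than the calculated value. The optimised saddle point has an Si5-C3 distance of 2.16 Å for the breaking bond. The forecast of 2.25 Å for Si5-C3 is 0.09 Å longer than the calculated value and counts as a hit. Si5-C7 at the transition state, 2.14 Å, and Si5-C3, 2.16 Å, are about the same.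

Next, the electrons. By bond order is meant the Wiberg bond order in the IAO basis, by charge the IAO charge, at B3LYP-D3(BJ)/def2-SVP. On silicon the saddle point has an Si5-C7 bond order of 0.45 at the transition state and an Si5-C3 bond order of 0.42. On the ring it shows a C3-C1 bond order of 1.30 and a C8-C9 bond order of 1.48. The other ring pair has a C7-C8 bond order of 1.32 and a C9-C1 bond order of 1.37.

For the charges I write each atom down at both points. The calculation has C3 with a charge of -0.36 e at the reactant end of the path against C3 with a charge of -0.25 e at the transition state. Its neighbour in the ring has C7 with a charge of -0.15 e at the reactant end of the path against C7 with a charge of -0.25 e at the transition state. The migrating atom itself appears as Si5 with a charge of 0.65 e at the reactant end of the path against Si5 with a charge of 0.68 e at the transition state.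

How far has each bond come? Si5-C7 has made 52% of its change in bond order, and Si5-C3 has made 51% of its change in bond order. On average the two forming and breaking bonds stand at 52% of their change in bond order. The blind forecast that the transition state would be central holds: the saddle point is central.

Energy is the last thing on my list. What follows is electronic energy at ωB97M-V/def2-TZVP on geometries from B3LYP-D3(BJ)/def2-SVP in the gas phase wherever nothing else is named, with each barrier counted from the minimum at the reactant end of the path. The path has a single stage. The two ends of the step are separated by a reaction energy of 0.7 kcal/mol in electronic energy between the minima at the two ends of the path at ωB97M-V/def2-TZVP//B3LYP-D3(BJ)/def2-SVP in the gas phase. For the climb itself the calculation gives a 12.6 kcal/mol barrier in electronic energy above the minimum at the reactant end of the path at ωB97M-V/def2-TZVP//B3LYP-D3(BJ)/def2-SVP in the gas phase. The blind forecast of 14.0 kcal/mol for the barrier in electronic energy above the minimum at the reactant end of the path at ωB97M-V/def2-TZVP//B3LYP-D3(BJ)/def2-SVP in the gas phase lies 1.4 kcal/mol over the calculated value and counts as a hit.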